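What do people mean by "the barrier" of this step, when one saddle point seems to carry so many numbers?

Begin with the bonds in the drawing, `Cl[C:10]([CH:8]=[C:6]=[O:9])=[O:1].CC(C)(C)[CH:5]=[O:4]>>CC(C)(C)[C@H:5]1[O:1][C:10](Cl)=[CH:8][C:6](=[O:9])[O:4]1`. O1-C5 and C6-O4 are the two bonds that form. C5-O4 drops to a single bond, O1-C10 drops to a single bond, and C8-C6 drops to a single bond, while C10-C8 rises to a double bond. The chlorine stays on C10 and the tert-butyl group stays on C5. The product `CC(C)(C)[C@@H]1OC(=O)C=C(Cl)O1` holds a six-membered ring.

The step drawn here, read from left to right, is a [4+2] cycloaddition of an alpha-oxoketene with a carbonyl compound to a 1,3-dioxin-4-one.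

Two molecules become one here. How high does the saddle point between them stand? In which kind of energy is that height meant, and from which zero is it counted?

Take the plainest answer for a start, and fix its convention: barriers are counted from the separated molecules; unless something else is named they are given in electronic energy, in the gas phase, at ωB97M-V/def2-TZVP//B3LYP-D3(BJ)/def2-SVP. The saddle point of this step carries a 2.0 kcal/mol barrier in electronic energy above the separated molecules at ωB97M-V/def2-TZVP//B3LYP-D3(BJ)/def2-SVP in the gas phase.

Now walk through the kinds of energy, one at a time, with the count still starting at the separated molecules. Zero-point energy enters next, and the step shows a 4.2 kcal/mol barrier in electronic energy with zero-point energy above the separated molecules at ωB97M-V/def2-TZVP//B3LYP-D3(BJ)/def2-SVP in the gas phase. The enthalpy of activation is the difference in enthalpy between the transition state and the starting molecules, the heat taken up at constant pressure in reaching the saddle point. That quantity appears here as a 3.5 kcal/mol barrier in enthalpy above the separated molecules at ωB97M-V/def2-TZVP//B3LYP-D3(BJ)/def2-SVP in the gas phase. Free energy is the next rung, where the calculation reports a 17.4 kcal/mol barrier in free energy (harmonic, 1 atm) above the separated molecules at ωB97M-V/def2-TZVP//B3LYP-D3(BJ)/def2-SVP in the gas phase. The treatment of the low modes is a choice of its own, and it gives an 18.1 kcal/mol barrier in free energy (low modes after Grimme, 1 atm) above the separated molecules at ωB97M-V/def2-TZVP//B3LYP-D3(BJ)/def2-SVP in the gas phase. Turn to the other standard state and the step carries a 15.5 kcal/mol barrier in free energy (harmonic, 1 M) above the separated molecules at ωB97M-V/def2-TZVP//B3LYP-D3(BJ)/def2-SVP in the gas phase. With both of these choices made, the step stands at a 16.2 kcal/mol barrier in free energy (low modes after Grimme, 1 M) above the separated molecules at ωB97M-V/def2-TZVP//B3LYP-D3(BJ)/def2-SVP in the gas phase.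

So far the count has begun at the separated molecules. From where else can it begin? The two partners can meet in a complex, and that minimum at the reactant end of the path is a starting point of its own. The saddle point then shows a 7.8 kcal/mol barrier in electronic energy above the complex of the two partners at ωB97M-V/def2-TZVP//B3LYP-D3(BJ)/def2-SVP in the gas phase. Beside it stands an 11.5 kcal/mol barrier in free energy (harmonic, 1 M) above the complex of the two partners at ωB97M-V/def2-TZVP//B3LYP-D3(BJ)/def2-SVP in the gas phase.

How far apart do the two zeros lie? Counted from the complex of the two partners the barrier in electronic energy at B3LYP-D3(BJ)/def2-SVP in the gas phase is 8.2 kcal/mol higher than counted from the separated molecules. Keep basis-set superposition in mind: with a double-zeta basis, partners that sit close use each other's basis functions, so the complex and the saddle point both come out a few kcal/mol too low relative to the separated molecules.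

Where does the step lead? The step has a reaction energy of -18.0 kcal/mol in electronic energy between the minima at the two ends of the path at ωB97M-V/def2-TZVP//B3LYP-D3(BJ)/def2-SVP in the gas phase. The calculation also finds a reaction energy of -15.0 kcal/mol in electronic energy between the minima at the two ends of the path at B3LYP-D3(BJ)/def2-SVP in the gas phase.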